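Student: Could you take me through this step, `Brc1ccc([C:5]2=[CH:8][CH2:1][CH2:4]2)cc1>>Brc1ccc([C:5]([CH:8]=[CH2:1])=[CH2:4])cc1`, and tell me how high its barrier is?

Tutor: Gladly, and we begin with the groups on the structure at the left. C5 carries a phenyl ring with a bromine at its para position, and C5 has no hydrogen of its own. Next to it stands C8, which bears one hydrogen and is joined to C5 by the only double bond outside the benzene ring. C1 and C4 are both methylene carbons with two hydrogens each and no other group. C1 is bonded to C8, C4 is bonded to C5, and C1 and C4 are bonded to each other. Walk along those bonds and you come back to where you started: C5, C8, C1 and C4 make up a four-membered ring, a cyclobutene with the aryl group on one of its two alkene carbons.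

Now look at the structure at the right. The four carbons form an open chain, C4, C5, C8, C1, with a methylene group at each end. There are two double bonds in that chain, so the compound is a diene, and the aryl group still stands on C5, an inner carbon of the chain. Every carbon keeps the hydrogens it had, so the two structures are isomers. The benzene ring and its bromine look the same on both sides.

Read as bond changes, C1-C4 breaks, and this is the one bond lost. No new bond forms between atoms that were apart. C1-C8 rises to a double bond, C5-C4 rises to a double bond, and C8-C5 drops to a single bond.

That brings us to your question, the cost of getting from the ring to the open chain.

Each number in a solvent rests on single points at the gas-phase geometries, in electronic energy at B3LYP-D3(BJ)/def2-SVP, and is set against the gas phase; the barrier is counted from the minimum at the reactant end of the path; up to 0.5 kcal/mol counts as about the same.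

For this ring opening the calculation finds a barrier of 35.5 kcal/mol in the gas phase.

In the conductor-like model acetonitrile lowers the barrier by 0.1 kcal/mol and toluene lowers it by 0.1 kcal/mol: both count as about the same as in the gas phase.

In SMD acetonitrile raises the barrier by 0.9 kcal/mol and toluene raises it by 1.0 kcal/mol.

For toluene SMD leaves the barrier 1.1 kcal/mol above the conductor-like model's, the larger of the two gaps between the models.

By charge is meant the IAO charge.

The labelled atoms are the carbons C5, C8, C1 and C4 as drawn, with the aryl group on C5: C1-C4 breaks, C1-C8 and C5-C4 rise to double bonds, and C8-C5 drops to a single bond.

At the transition state the labelled atoms bear about as much charge, signs aside, as at the reactant end of the path.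

Of every 100 steps computed alike whose labelled atoms bear about as much charge, signs aside, at the transition state, acetonitrile in the conductor-like model lowers the barrier in 51, leaves it about the same in 33 and raises it in 16: this step is one of the 33 with about the same barrier; in SMD acetonitrile raises this step's barrier.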